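`COC(OC)[C:9](=[C:5]=[O:10])[C:6](C)=[O:1].C[C:2]#[CH:3]`

Student: What does swapping the dimethoxymethyl group for a 2-pyridyl group on C9 do to the addition of propyne to this ketene?

Tutor: Start with the drawings. The two ketenes are `COC(OC)[C:9](=[C:5]=[O:10])[C:6](C)=[O:1]` and `C[C:6](=[O:1])[C:9](=[C:5]=[O:10])c1ccccn1`, and each meets propyne, `[CH:3]#[C:2]C`. C9 carries the group that varies. It is bonded to C5, the ketene carbon that also bears O10, and to C6, the acetyl carbon that bears O1 and a methyl group. In propyne, C2 carries the methyl group and C3 carries the hydrogen. The new bonds are C5-C2 and O1-C3. C9 itself gets no new bond, yet it stands right next to C5 and C6. The product in both members has a six-membered ring with one oxygen in it.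

From the structures, the 2-pyridyl ring should pull density out of the chain from O1 to C5 and help the incoming alkyne. The forecaster reasoned that this flat ring would lie away from the approach of propyne. The dimethoxymethyl group would offer C5 no conjugative help, and its two methoxy arms would stand in the way of the alkyne. The forecaster concluded that the 2-pyridyl member would have the lower barrier, and it guessed a size for the gap.

For all the energies here, energies are given in electronic energy at ωB97M-V/def2-TZVP//B3LYP-D3(BJ)/def2-SVP in the gas phase, unless something else is named, and a barrier is counted from the separated molecules. The blind forecast that the 2-pyridyl member would have the lower barrier does not hold: the barrier in electronic energy above the separated molecules at ωB97M-V/def2-TZVP//B3LYP-D3(BJ)/def2-SVP in the gas phase for the dimethoxymethyl member, 25.5 kcal/mol, is lower than that for the 2-pyridyl member, 28.0 kcal/mol. On the size of the gap, the blind forecast of 2.0 kcal/mol for the gap by which the 2-pyridyl member would lie below the other, both barriers taken in electronic energy above the separated molecules at ωB97M-V/def2-TZVP//B3LYP-D3(BJ)/def2-SVP in the gas phase, came out 4.5 kcal/mol too large. The barrier in electronic energy above the separated molecules at ωB97M-V/def2-TZVP//B3LYP-D3(BJ)/def2-SVP in the gas phase of the 2-pyridyl member lies 2.5 kcal/mol above that of the dimethoxymethyl member.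

Now the transition states. The varied group stands next to C5, and the new bond at C5 is C5-C2. Charges are IAO charges and bond orders are Wiberg bond orders in the IAO basis, at B3LYP-D3(BJ)/def2-SVP. At the transition state of the dimethoxymethyl member, O1-C3 is less advanced than C5-C2, and at the transition state of the 2-pyridyl member, O1-C3 is less advanced than C5-C2. The transition state is early in both members. Across the two new bonds and their four atoms, the two members are about the same in the share of its change in bond order that O1-C3 has made, the share of its change in bond order that C5-C2 has made, the charge on O1, the charge on C5, the charge on C3 and the charge on C2, all at the transition state.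

At the end of the step, the reaction energy in electronic energy between the separate, relaxed molecules of the two sides at ωB97M-V/def2-TZVP//B3LYP-D3(BJ)/def2-SVP in the gas phase for the dimethoxymethyl member, -57.5 kcal/mol, is lower than that for the 2-pyridyl member, -54.3 kcal/mol. One more comparison sets the two barriers side by side: the barrier in electronic energy above the separated molecules at B3LYP-D3(BJ)/def2-SVP in the gas phase for the 2-pyridyl member, 21.1 kcal/mol, is higher than that for the dimethoxymethyl member, 17.9 kcal/mol.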